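`C[CH:6]1[CH2:9][C:5](=O)[CH:3]1N`

Which bonds have to be made and broken among C3, C5, C6 and C9 in `C[CH:6]1[CH2:9][C:5](=O)[CH:3]1N>>C/[CH:6]=[CH:3]\N.O=[C:5]=[CH2:9]`?

Sorted by what happens to the bonds, this step stands with steps that start from one molecule, from two public data sets, recomputed at one level, in which likewise two carbon-carbon bonds break and two carbon-carbon single bonds become double bonds. Of a structure only the changing bonds, and which of them have an atom in common, decide on membership; 10 non-hydrogen atoms is the largest member's size.

The two bonds to break are C3-C5 and C6-C9, and they share no atom. What is made is bond order between atoms that are already joined: C3-C6 and C9-C5 each rise to a double bond. All four bonds belong to one ring in the starting molecule, a cyclobutanone, whose four-membered carbon ring runs from C3 to C5, on to C9, on to C6 and back to C3. C5 is the ketone carbon and holds the oxygen by a double bond. C3 bears the amino group and one hydrogen, C6 bears the methyl group and one hydrogen, and C9 is a methylene carbon with two hydrogens. Each bond that breaks has one atom in common with each bond that rises to a double bond: C3-C5 shares C3 with C3-C6 and C5 with C9-C5, while C6-C9 shares C6 with C3-C6 and C9 with C9-C5. At the saddle point the reacting atoms C3, C5, C9 and C6 form a ring of four atoms. One molecule gives two. The first is an enamine, whose new double bond C3-C6 carries the amino group on C3 and the methyl group on C6, drawn cis. The second is ketene, in which C5 now bears double bonds to the oxygen and to the methylene end C9.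

The two barriers are taken from the minimum at the reactant end of the path; one level serves throughout, B3LYP-D3(BJ)/def2-SVP, for geometries and harmonic frequencies too; free energies are for an ideal gas at 1 atm, 298.15 K; in this class one molecule passes through the saddle point. The Gibbs free energy of activation is the electronic barrier plus the changes in zero-point energy and thermal enthalpy, plus the entropy term, which is minus the temperature times the change in entropy. In free energy the barrier of this step reads 42.1 kcal/mol, in electronic energy 43.4 kcal/mol: they differ by the correction, -1.3 kcal/mol. 63 steps of the class are counted: their median correction is -3.3 kcal/mol, and four of five run from -5.0 kcal/mol to -1.7 kcal/mol; this step's correction lies over that range. An estimate for a further step of the class: its electronic barrier with 3.3 kcal/mol taken off, give or take 1.7 kcal/mol; at least four counted steps in five bear that out. What the median correction gives here, 40.1 kcal/mol, misses the computed 42.1 kcal/mol by 2.0 kcal/mol: outside the margin.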